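Student: When somebody quotes "the barrier" of this cycloaddition, which number is meant?

Tutor: Start with the two molecules as drawn. The diene `Br/[CH:6]=[CH:9]/[CH:1]=[CH2:4]` carries a bromine atom on C6, while C4 is a plain methylene end. The second partner `CC/[CH:3]=[CH:7]/C=O` has an ethyl group on C3 and the aldehyde group on C7. In the product `CC[C@@H:3]1[C@@H:6](Br)[CH:9]=[CH:1][CH2:4][C@H:7]1C=O` the bonds C4-C7 and C6-C3 are new bonds, so a six-membered ring closes. C1-C9 rises to a double bond. C4-C1, C9-C6 and C7-C3 each drop to a single bond. At the saddle point the reacting atoms form a ring of six, endo, with the diene s-cis.

How high is that one saddle point, and against what is it counted? A convention comes before any value: unless something else is named, an energy here is an electronic energy at ωB97M-V/def2-TZVP on geometries from B3LYP-D3(BJ)/def2-SVP in the gas phase, and a barrier is counted from the separated molecules.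

In that convention the climb comes out as a 19.2 kcal/mol barrier in electronic energy above the separated molecules at ωB97M-V/def2-TZVP//B3LYP-D3(BJ)/def2-SVP in the gas phase. What happens as we change the kind of energy? With vibrations included the calculation has a 21.1 kcal/mol barrier in electronic energy with zero-point energy above the separated molecules at ωB97M-V/def2-TZVP//B3LYP-D3(BJ)/def2-SVP in the gas phase. Next stands a 20.2 kcal/mol barrier in enthalpy above the separated molecules at ωB97M-V/def2-TZVP//B3LYP-D3(BJ)/def2-SVP in the gas phase. The enthalpy of activation is the difference in enthalpy between the transition state and the chosen starting point, thermal terms included. The following kind brings a 34.7 kcal/mol barrier in free energy (harmonic, 1 atm) above the separated molecules at ωB97M-V/def2-TZVP//B3LYP-D3(BJ)/def2-SVP in the gas phase. Treating the low modes differently, the same saddle point has a 35.4 kcal/mol barrier in free energy (low modes after Grimme, 1 atm) above the separated molecules at ωB97M-V/def2-TZVP//B3LYP-D3(BJ)/def2-SVP in the gas phase. What does the standard state do? With the harmonic treatment the computed value is a 32.9 kcal/mol barrier in free energy (harmonic, 1 M) above the separated molecules at ωB97M-V/def2-TZVP//B3LYP-D3(BJ)/def2-SVP in the gas phase, and with the other treatment it is a 33.5 kcal/mol barrier in free energy (low modes after Grimme, 1 M) above the separated molecules at ωB97M-V/def2-TZVP//B3LYP-D3(BJ)/def2-SVP in the gas phase.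

Now the starting point of the count. The two partners also form a complex, which is a zero of its own. From there one finds a 20.6 kcal/mol barrier in electronic energy above the complex of the two partners at ωB97M-V/def2-TZVP//B3LYP-D3(BJ)/def2-SVP in the gas phase. The same zero yields a 26.1 kcal/mol barrier in free energy (harmonic, 1 M) above the complex of the two partners at ωB97M-V/def2-TZVP//B3LYP-D3(BJ)/def2-SVP in the gas phase. How far apart do the two zeros lie on the geometry level itself? There, counted from the complex of the two partners the barrier in electronic energy at B3LYP-D3(BJ)/def2-SVP in the gas phase is 2.9 kcal/mol higher than counted from the separated molecules. One caution: in a basis of this size each partner borrows the other's basis functions once the two are close, which lowers the complex and the transition state by a few kcal/mol against the separated molecules (basis-set superposition).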